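Two bonds have to be made in `C/[N+:8]([CH2-:6])=[CH:9]/[C:3](C)=O.C[C:4](C(F)(F)F)=[CH2:1]>>C[N:8]1[CH2:6][C@:4](C)(C(F)(F)F)[CH2:1][C@@H:9]1[C:3](C)=O`: C9-C1 and C6-C4. None is drawn as broken. C9 carries the acetyl group, and C1 is the methylene end of the alkene. C6 is the methylene end of the ylide, and C4 carries the methyl group and the trifluoromethyl group. C1-C4 and N8-C9 each drop to a single bond. N8 stands between C6 and C9, so the two new bonds close a ring of five atoms in the product.

As drawn, from left to right, this step is a 1,3-dipolar cycloaddition of an azomethine ylide to an alkene.

How high does the saddle point of this step stand, how far does that number differ from level to level, and what reaction energy comes with each level? The structures come first. The saddle point and the minima on both sides were optimised at B3LYP-D3(BJ)/def2-SVP, and each other level below is a single point on these structures. The transition state is endo, the reference group being the methyl group, and has the acetyl carbonyl group s-cis to the reacting N8-C9 double bond.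

What is the height at the geometry's own level? Energies are given in electronic energy at B3LYP-D3(BJ)/def2-SVP in the gas phase and a barrier is counted from the separated molecules, unless something else is named. The calculation finds a barrier of 1.0 kcal/mol at B3LYP-D3(BJ)/def2-SVP in the gas phase, in electronic energy, above the separated molecules.

What happens to that height if the two partners have already met? The same saddle point carries a barrier of 9.3 kcal/mol at B3LYP-D3(BJ)/def2-SVP in the gas phase, in electronic energy, above the complex of the two partners. Counted from the complex of the two partners the barrier in electronic energy at B3LYP-D3(BJ)/def2-SVP in the gas phase is 8.3 kcal/mol higher than counted from the separated molecules. Keep basis-set superposition in mind: with a double-zeta basis, partners that sit close use each other's basis functions, so the complex and the saddle point both come out a few kcal/mol too low relative to the separated molecules.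

What does M06-2X/6-31G(d) give on the same structures? Here the step has a barrier of 0.7 kcal/mol at M06-2X/6-31G(d)//B3LYP-D3(BJ)/def2-SVP in the gas phase, in electronic energy, above the separated molecules. How large is the shift against the geometry's own level? Going from B3LYP-D3(BJ)/def2-SVP to M06-2X/6-31G(d)//B3LYP-D3(BJ)/def2-SVP, in electronic energy in the gas phase, moves the barrier, counted from the separated molecules, by 0.3 kcal/mol: the two values count as about the same. The second way of counting yields a barrier of 9.1 kcal/mol at M06-2X/6-31G(d)//B3LYP-D3(BJ)/def2-SVP in the gas phase, in electronic energy, above the complex of the two partners.

The next level changes functional and basis set at once. What does ωB97X-D/6-311+G(d,p) give? The computed step has a barrier of 5.3 kcal/mol at ωB97X-D/6-311+G(d,p)//B3LYP-D3(BJ)/def2-SVP in the gas phase, in electronic energy, above the separated molecules. And the shift against the starting value? Going from B3LYP-D3(BJ)/def2-SVP to ωB97X-D/6-311+G(d,p)//B3LYP-D3(BJ)/def2-SVP, in electronic energy in the gas phase, raises the barrier, counted from the separated molecules, by 4.3 kcal/mol.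

At the other end of the step stands the product `CC(=O)[C@H]1C[C@@](C)(C(F)(F)F)CN1C`. What energy goes with its formation at each of the three levels? The optimised structures have a -52.7 kcal/mol reaction energy at B3LYP-D3(BJ)/def2-SVP in the gas phase, in electronic energy, between the separate, relaxed molecules of the two sides. The first single point yields a -63.4 kcal/mol reaction energy at M06-2X/6-31G(d)//B3LYP-D3(BJ)/def2-SVP in the gas phase, in electronic energy, between the separate, relaxed molecules of the two sides. The second single point yields a -58.8 kcal/mol reaction energy at ωB97X-D/6-311+G(d,p)//B3LYP-D3(BJ)/def2-SVP in the gas phase, in electronic energy, between the separate, relaxed molecules of the two sides.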